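`FC(F)(F)[C:7]#[N+:3][S-:6].C1C[C:9](=[O:1])C1`

Which bonds have to be made and which broken at C7-O1, S6-C9, C7-N3 and O1-C9 in `FC(F)(F)[C:7]#[N+:3][S-:6].C1C[C:9](=[O:1])C1>>FC(F)(F)[C:7]1=[N:3][S:6][C:9]2(CCC2)[O:1]1`?

The step drawn here, read from left to right, is a 1,3-dipolar cycloaddition of a nitrile sulfide to a carbonyl group.

Two molecules stand on the left. The nitrile sulfide `FC(F)(F)[C:7]#[N+:3][S-:6]` is an open chain: a trifluoromethyl group sits on C7, C7-N3 is a triple bond, and S6 is the terminal atom on N3, with a formal positive charge on N3 and a formal negative charge on S6. The ketone `[O:1]=[C:9]1CCC1` is cyclobutanone, a four-membered carbon ring in which C9 carries O1 by a double bond. One molecule stands on the right, `FC(F)(F)[C:7]1=[N:3][S:6][C:9]2(CCC2)[O:1]1`, with a five-membered ring of C7, N3, S6, C9 and O1 and no formal charges. Two bonds form: C7-O1 and S6-C9. Neither of the other two is lost: C7-N3 is a double bond in the product, and O1-C9 drops to a single bond. C9 is the one atom shared by the five-membered ring and the four-membered carbon ring, and it carries O1 and S6 beside its two methylene groups.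

All energies are electronic energies in the gas phase; both levels are run on one set of geometries, from B3LYP-D3(BJ)/def2-SVP; a reaction energy is the difference between the separate, relaxed molecules of the two sides. This step's reaction energy reads -29.5 kcal/mol at B3LYP/def2-SVP and -36.2 kcal/mol at B3LYP-D3(BJ)/def2-SVP; the shift is -6.7 kcal/mol. Over 63 counted steps of this class, the median shift is -7.3 kcal/mol, with eight of ten between -9.4 kcal/mol and -5.6 kcal/mol; this step is among those counted and lies inside that span. As to a further step of the class, its reaction energy at B3LYP/def2-SVP less 7.3 kcal/mol stands for the one at B3LYP-D3(BJ)/def2-SVP, give or take 2.1 kcal/mol, that span's farthest reach from its median; the margin is on the shift between the two levels alone, not on how accurate either level is. Worked on this step, -29.5 kcal/mol less 7.3 kcal/mol makes -36.8 kcal/mol; at B3LYP-D3(BJ)/def2-SVP the calculation gives -36.2 kcal/mol; the difference, 0.6 kcal/mol, is inside the margin. With the geometries unchanged, a better level, ωB97M-V/def2-TZVP, gives this step a reaction energy of -45.4 kcal/mol.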